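Which bonds have to be made and broken in `CCC[C@@H:4](C)[C:1](=O)[N:6]=[N+:5]=[N-:9]>>CCC[C@@H:4](C)[N:6]=[C:1]=O.[N:5]#[N:9]`: does C4-N6 form, and do C4-C1 and N6-N5 break? The step drawn here, read from left to right, is a Curtius rearrangement. Yes, those are the bonds: one forms and two break, and all three can be read from the two sides of the arrow.

On the left stands a single molecule, an acyl azide. Its carbon C1 carries the carbonyl oxygen through a double bond and has two further neighbours, C4 and N6. C4 is a stereocentre and bears a hydrogen, a methyl group and a propyl chain beside C1. The azide group is a chain of three nitrogens, N6, N5 and N9, drawn with double bonds along its length, a formal positive charge on N5 and a formal negative charge on N9. N6 is the end of the chain that is joined to C1.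

Now the changes. C4-C1 breaks and C4-N6 forms, in the same step: the alkyl group passes from C1 to the neighbouring N6. N6-N5 breaks, and N5 and N9 leave as a nitrogen molecule, in which N5-N9, drawn double in the azide, is a triple bond. C1-N6 rises to a double bond.

The product on the right is an isocyanate. C1 now bears two double bonds, one to N6 and one to the oxygen, and has no carbon neighbour. N6 bears C4 and C1 and no other nitrogen. The groups on C4 are drawn in the same arrangement on both sides, with N6 standing where C1 stood, and neither product carries a formal charge.

Gas phase, electronic energies, barriers from the reactant at its lowest located minimum; the geometries come from B3LYP-D3(BJ)/def2-SVP. This step's barrier is 34.1 kcal/mol at B3LYP-D3(BJ)/def2-SVP and 28.6 kcal/mol at B3LYP-D3(BJ)/def2-TZVP: it moves by -5.5 kcal/mol. For that change the class's median is -5.7 kcal/mol over 203 steps computed alike; eight of ten lie between -6.8 kcal/mol and -5.2 kcal/mol; this step lies inside that span. What to allow for on a next step of this class computed alike: 1.1 kcal/mol around the barrier at B3LYP-D3(BJ)/def2-SVP with the class's median added, as in eight of ten or more of these steps. Tried on this step: 28.4 kcal/mol expected, 28.6 kcal/mol found at B3LYP-D3(BJ)/def2-TZVP: off by 0.2 kcal/mol, inside the allowance.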